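Across this step every atom keeps its bonds, and the drawing of the start serves for the end as well. The molecules compared here are `c1ccc(CC2C[CH2:6][N:4]([C:3]([CH:1]3CCN(c4cc(N5CCCCC5)ncn4)C[CH2:5]3)=[O:2])[CH2:7]C2)cc1`, case A, and `COc1cc2c(=O)n(-c3cccc(C(C)=O)c3)c[c:12]([C:11](=[O:9])[N:13]3[CH2:8]CCC[CH2:10]3)c2cc1OC`, case B. The step, each time, is a rotation about the carbon-nitrogen bond of a tertiary amide. In both drawings the carbonyl carbon carries an oxygen and a ring carbon, and the amide nitrogen belongs to a piperidine ring, entered through the ring methylene groups on either side of it: C6 and C7 in case A, C8 and C10 in case B. The source is the neural network potential OrbMol v2. At the carbonyl carbon the drawings part. In case A, C3 is bonded to C1, a saturated ring carbon of a second piperidine, whose nitrogen carries a pyrimidine with a further piperidine attached. In case B, C11 is bonded to C12, an aromatic ring carbon of an isoquinolinone, which carries a pair of methoxy groups on its benzene ring and an acetyl-substituted phenyl ring on its ring nitrogen. The amide ring differs too: it bears a benzyl group opposite N4 in case A, while in case B it has no substituent. More than the nearest groups differs from molecule to molecule. C6 and C7 of case A are alike in the drawing, so any gap between the ends comes from the shape of the rest. The side of O2 of case A is held by C6 in the first minimum and by C7 in the second minimum. In the first minimum the torsion angle O2-C3-N4-C7 of case A is about 180°, at the transition state 63°, in the second minimum about 0°. The dihedral angle O2-C3-N4-C6 of case A is about -5° in the first minimum, -65° at the transition state and about 175° in the second minimum. At the transition state C6 and C7 of case A straddle the carbonyl plane and lean toward O2. C3-N4 of case A moves from 1.36 Å through 1.44 Å at the transition state to 1.36 Å. The angle sum at N4 of case A goes from 360° in the first minimum to about 340° at the transition state and to 360° in the second minimum. C3-C1 of case A turns as well on the way: at the transition state the torsion angle O2-C3-C1-C5 of case A comes to 117°; it is about -20° in the first minimum and about 120° in the second minimum. C3-C1 of case A moves from 1.52 Å through 1.51 Å at the transition state to 1.53 Å. Gas-phase electronic energy is meant, and barriers count from the first minimum. The path climbs to a saddle point 17.6 kcal/mol above the start for case A. Each barrier comes from one starting conformer only. The second minimum of case A sits 4.7 kcal/mol above the first, and the profile also holds a barrier of 12.9 kcal/mol for the way back of case A. The same account applies to the other amide, with its own labels. The drawing makes C8 and C10 of case B equivalent: the two ends differ only in how the rest is folded. The side of O9 of case B is held by C8 in the first minimum and by C10 in the second minimum. At the transition state C11-N13 of case B comes to 1.44 Å; it is 1.37 Å in the first minimum and 1.37 Å in the second minimum. C12-C11 of case B turns as well on the way. The two minima of case B lie 0.1 kcal/mol apart, too little to call one the lower. The same motion here costs a 12.5 kcal/mol barrier for case B. Case B passes over a barrier 5.1 kcal/mol lower than that of case A. Beside that gap, the drawings set a saturated ring carbon against an aromatic ring carbon at the carbonyl, and a benzyl-bearing ring against a bare one at the nitrogen. One saddle point was located for each molecule, and no further one was sought. Each figure above belongs to the path traced from the drawn molecule through that saddle point, under the atom labels of the drawings. The potential stands in for ωB97M-V/def2-TZVPD.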